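What sits on the reacting atoms? In `CC[CH:9]=[C:5]=O.C1C[CH:1]=[CH:6]1>>CC[C@@H:9]1[C:5](=O)[C@H:6]2CC[C@@H:1]12`, C9 carries an ethyl group and one hydrogen and is joined by a double bond to C5. C5 carries no hydrogen, and its other double bond goes to oxygen. This partner is a ketene, with C9, C5 and the oxygen in a row linked by two double bonds.

And the other partner? It is cyclobutene, a four-membered ring with one double bond and two methylene groups. C1 and C6 are the carbons of that double bond, and each carries one hydrogen and one methylene neighbour. As drawn the two atoms are equivalent, and the labels alone tell them apart.

Which atoms end up joined? The product has C9 attached to C1 and C5 attached to C6, so C9-C1 and C5-C6 are the new bonds. The ethyl group stays on C9, the oxygen stays on C5 as a ketone, and no hydrogen changes place.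

What becomes of the double bonds that the partners brought? C9-C5 drops to a single bond. C6-C1 also drops to a single bond. The carbon-oxygen double bond is drawn on both sides of the arrow.

What shape does the product have? It is a bicycle of two four-membered rings that share one carbon-carbon bond. C6-C1 is that shared edge. One ring runs through C9, C5, C6 and C1 and holds the ketone, while the other is the former cyclobutene ring with its two methylene groups. C9, C1 and C6 each end with four different neighbours, and the product is drawn with all three as defined stereocentres.

How high is the barrier of this step?

Each number in a solvent rests on single points at the gas-phase geometries, in electronic energy at B3LYP-D3(BJ)/def2-SVP, and is set against the gas phase; the barrier is counted from the complex of the two partners; up to 0.5 kcal/mol counts as about the same. The calculation finds a barrier of 24.0 kcal/mol in the gas phase. In acetonitrile the conductor-like model lowers the barrier by 4.4 kcal/mol and SMD lowers it by 4.2 kcal/mol. In toluene the conductor-like model lowers the barrier by 2.3 kcal/mol and SMD lowers it by 2.1 kcal/mol. Of the two solvents in the conductor-like model, acetonitrile gives the lower barrier, by 2.1 kcal/mol.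

By charge is meant the IAO charge. The labelled atoms are C9 and C5 of the ketene and C1 and C6 of cyclobutene: C9-C1 and C5-C6 form, and C9-C5 and C6-C1 each drop to a single bond. At the transition state the labelled atoms bear 0.34 e less charge, signs aside, than at the reactant end of the path. In every 100 steps computed alike whose labelled atoms bear over 0.10 e less charge, signs aside, at the transition state, acetonitrile in the conductor-like model lowers the barrier in 31, raises it in 34 and leaves it about the same in 35: this step belongs to the 31 with the lower barrier; in SMD acetonitrile lowers this step's barrier.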